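`COC[NH+:4](COC)[BH3-:6].C[CH:1]=[O:8]>>COC[N:4](COC)[BH2:6].C[CH2:1][OH:8]`

`COC[NH+:4](COC)[BH3-:6].[CH2:1]=[O:8]>>COC[N:4](COC)[BH2:6].[CH3:1][OH:8]`

Each of the two reactions drawn here, read from left to right, is a transfer of two hydrogens from an amine borane to a carbonyl group.

The single change between the two structures is the group on C1: a methyl group in the methyl member, a hydrogen in the hydrogen member. That group stands directly on a reacting atom: C1 is the carbonyl carbon, and a new bond forms there. The carbonyl compound is ethanal in the methyl member and methanal in the hydrogen member, with C1 double-bonded to O8 in each. The amine borane is the same molecule in both reactions. Its nitrogen, N4, carries two methoxymethyl groups, the hydrogen H4 and the boron B6, and bears the formal positive charge; B6 carries three hydrogens, among them H6, and bears the formal negative charge. Two bonds form and two break, the same ones in both members: H6-C1 and H4-O8 form, while B6-H6 and H4-N4 break. C1-O8 drops to a single bond. The methoxymethyl groups take part in none of these changes. One product is a neutral molecule in which N4, with its two methoxymethyl groups, is bonded to B6, and B6 carries two hydrogens. The other product is an alcohol: ethanol in the methyl member, methanol in the hydrogen member.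

The kind of energy and the medium stay the same throughout: electronic energy, in the gas phase; both members' barriers are counted from the separated molecules; no structure is optimised anew for either level: the geometries are those of B3LYP-D3(BJ)/def2-SVP; at 1.0 kcal/mol or less a gap counts as too close to call. The methyl member comes to a barrier of 4.7 kcal/mol at M06-2X/def2-TZVP, the hydrogen member to one of 2.1 kcal/mol: the hydrogen member has the lower one, by 2.6 kcal/mol. At ωB97M-V/def2-TZVP the barrier is 6.3 kcal/mol for the methyl member and 3.7 kcal/mol for the hydrogen member: the hydrogen member has the lower one, by 2.6 kcal/mol. Between M06-2X/def2-TZVP and ωB97M-V/def2-TZVP the two barriers move by +1.6 kcal/mol (the methyl member) and +1.6 kcal/mol (the hydrogen member): taken as the hydrogen member's barrier less the methyl member's, the gap is -2.6 kcal/mol before the change and after, no move to the tenth. Over 85 counted pairs, made of 88 reactions of this class, a gap moves by 0.2 kcal/mol in the median where a barrier moves by 1.9 kcal/mol (sizes alone), and by 0.3 kcal/mol or less in eight pairs of ten; among the 49 pairs with a called gap at M06-2X/def2-TZVP the order is the same at ωB97M-V/def2-TZVP for 48, the other way round for none and too close to call for 1; this pair is one of those counted. Turning to a further pair of the class, the gap at M06-2X/def2-TZVP stands for the gap at ωB97M-V/def2-TZVP, give or take 0.3 kcal/mol in eight cases of ten; the barriers themselves move at least twice as far: 1.9 kcal/mol in the median against 0.2 kcal/mol; these numbers are on the change of level alone, not on how true either level is. Here the gap moves by 0.0 kcal/mol and so lies within the 0.3 kcal/mol that eight of ten keep; the order of the two holds, with the hydrogen member the lower at M06-2X/def2-TZVP as at ωB97M-V/def2-TZVP.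

How often such an estimate holds was counted on some computed cases of the class; for further cases it may hold less often.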